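`[H]/N=[CH:7]/[C:4](C)(C)[C:5](=O)[O:3]C`

A: The ring in which the bonds change has four atoms at the saddle point: C4, C5, O3 and C7. The step is `[H]/N=[CH:7]/[C:4](C)(C)[C:5](=O)[O:3]C>>C[C:4](C)=[C:5]=O.[H]/N=[CH:7]/[O:3]C`.

B: Read it off the structures for me. What is joined to what at the start?

A: C4 carries two methyl groups and is bonded to both the imine carbon C7 and the ester carbon C5. O3, with its methyl group, is bonded to C5.

B: And at the end?

A: There are two molecules. O3 is bonded to C7, while C4 and C5 stay joined. So C7-O3 forms, C4-C7 breaks, C5-O3 breaks, and C4-C5 rises to a double bond.

B: Where were the structures of this path found?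

A: The saddle point and the minima on both sides were optimised at B3LYP-D3(BJ)/def2-SVP. Every other level here is a single point on those geometries.

B: Then two questions stand open. How high is the barrier at each level, and what is the reaction energy at each?

A: For the energies, the level is B3LYP-D3(BJ)/def2-SVP in the gas phase and the energies are given in electronic energy, unless something else is named; a barrier is counted from the minimum at the reactant end of the path. The step starts with a barrier of 79.4 kcal/mol in electronic energy above the minimum at the reactant end of the path at B3LYP-D3(BJ)/def2-SVP in the gas phase. Overall it has a reaction energy in electronic energy between the minima at the two ends of the path at B3LYP-D3(BJ)/def2-SVP in the gas phase that comes to 34.8 kcal/mol.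

B: What happens when the dispersion term comes off?

A: The step then has a barrier of 80.1 kcal/mol in electronic energy above the minimum at the reactant end of the path at B3LYP/def2-SVP//B3LYP-D3(BJ)/def2-SVP in the gas phase. Overall it has a reaction energy in electronic energy between the minima at the two ends of the path at B3LYP/def2-SVP//B3LYP-D3(BJ)/def2-SVP in the gas phase that comes to 33.3 kcal/mol. At B3LYP-D3(BJ)/def2-SVP, in electronic energy, the D3(BJ) dispersion term moves the barrier, counted from the minimum at the reactant end of the path, by 0.7 kcal/mol, which counts as about the same.

B: And the two remaining levels, taken one at a time?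

A: The next single point brings a barrier of 83.2 kcal/mol in electronic energy above the minimum at the reactant end of the path at M06-2X/def2-TZVP//B3LYP-D3(BJ)/def2-SVP in the gas phase. For the whole step the calculation has a reaction energy in electronic energy between the minima at the two ends of the path at M06-2X/def2-TZVP//B3LYP-D3(BJ)/def2-SVP in the gas phase that comes to 35.2 kcal/mol. In electronic energy in the gas phase, the change from B3LYP-D3(BJ)/def2-SVP to M06-2X/def2-TZVP//B3LYP-D3(BJ)/def2-SVP raises the barrier, counted from the minimum at the reactant end of the path, by 3.8 kcal/mol.

B: And the last one?

A: Here the step has a barrier of 83.5 kcal/mol in electronic energy above the minimum at the reactant end of the path at ωB97M-V/def2-TZVP//B3LYP-D3(BJ)/def2-SVP in the gas phase. Its overall balance is a reaction energy in electronic energy between the minima at the two ends of the path at ωB97M-V/def2-TZVP//B3LYP-D3(BJ)/def2-SVP in the gas phase that comes to 36.4 kcal/mol. In electronic energy in the gas phase, the change from B3LYP-D3(BJ)/def2-SVP to ωB97M-V/def2-TZVP//B3LYP-D3(BJ)/def2-SVP raises the barrier, counted from the minimum at the reactant end of the path, by 4.1 kcal/mol.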